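Take the reaction as drawn, `C=CC[N+:6](=[CH2:8])[O-:1].C[C:4](C)=[CH2:3]>>C=CC[N:6]1[CH2:8][CH2:3][C:4](C)(C)[O:1]1`, and read off what sits at its reacting atoms. What do you have on the left? Two molecules. One is a nitrone: N6 carries an allyl group and a formal positive charge, O1 on N6 carries a formal negative charge, and C8 is a methylene end double-bonded to N6. The other is isobutene, where C3 is a methylene end and C4 carries two methyl groups. As drawn, from left to right, this step is a 1,3-dipolar cycloaddition of a nitrone to an alkene. And what do you have on the right? One molecule, an isoxazolidine, with the formal charges of N6 and O1 gone. Its ring has five atoms: O1 stands between N6 and C4, and the methylene carbons C8 and C3 complete the circuit. The allyl group is now on a ring nitrogen, and the two methyl groups are on the ring carbon bonded to oxygen. Which bonds are new? C8-C3 forms, linking the two methylene carbons, and O1-C4 forms, linking the oxygen to the carbon with the methyl groups. Which bonds are lost as double bonds? C8-N6 drops to a single bond. C3-C4 drops to a single bond. The comparison is of electronic energies in the gas phase; a reaction energy is the difference between the separate, relaxed molecules of the two sides; only the level of the energy changes: the geometries are those of B3LYP-D3(BJ)/def2-SVP. From B3LYP-D3(BJ)/def2-SVP to B3LYP-D3(BJ)/def2-TZVP this step's reaction energy goes from -33.0 kcal/mol to -25.9 kcal/mol; the shift is +7.1 kcal/mol. Within the class, over 482 counted steps, the same change of level shifts the reaction energy by +7.3 kcal/mol in the median, by +6.2 kcal/mol to +8.4 kcal/mol in eight of ten; this step, one of those counted, lies inside that span. For a further step of this class, the reaction energy at B3LYP-D3(BJ)/def2-TZVP is estimated as the one at B3LYP-D3(BJ)/def2-SVP plus 7.3 kcal/mol, allowing 1.1 kcal/mol, as far as that span reaches from the median; such a margin covers the move from one level to the other and says nothing of the error left at the second. On this step: -33.0 kcal/mol plus 7.3 kcal/mol gives -25.7 kcal/mol, against -25.9 kcal/mol at B3LYP-D3(BJ)/def2-TZVP; the difference, 0.2 kcal/mol, is inside the margin. With the geometries unchanged, a better level, ωB97M-V/def2-TZVP, gives this step a reaction energy of -36.8 kcal/mol.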